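Let us put the reactant on the board, `C[O:5][CH2:2][CH2:3]CO`, and read what hangs on the reacting atoms. C2 is a methylene carbon bonded to the ether oxygen O5, which carries a methyl group on its other side. C2 also bears H2 and is joined to C3. C3 is a methylene carbon as well, and beyond it comes one further methylene group with a hydroxyl group at the chain end. The products are `C[O+:5]=[CH-:2]` and `OC[CH3:3]`. So the chain is cut in two: C2-C3 breaks, C2-H2 breaks, and C3-H2 forms. H2, C2 and C3 are the corners of a ring of three atoms at the transition state. What stays at C2 is one hydrogen and O5, drawn with a double bond and opposite formal charges on the two atoms.

What would we expect from the drawing alone? The forecaster reasoned that two bonds are lost while only one is made. It reasoned that the lone pair on O5 would give the only further compensation at C2. The forecaster assumed that the reverse step would need only a small climb, so the forward barrier should sit just above the reaction energy. It concluded that the transition state would be late, with the hydrogen expected to have largely moved across. On the sequence, the forecaster pictured the carbon-carbon bond stretching at the start, with H2 expected to swing over afterwards. It inferred that C2-H2 would loosen before C3-H2 is made, and that the path would run in two stages through one transition state.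

Now we walk along the path, and we need two conventions. On the bookkeeping of electrons, charges are IAO charges and bond orders are Wiberg bond orders in the IAO basis. On energies, unless something else is named, an energy here is an electronic energy at B3LYP-D3(BJ)/def2-SVP in the gas phase, and a barrier is counted from the minimum at the reactant end of the path.

We begin at the reactant end of the stretch and look at the triangle, asking where H2 sits and how far apart the two carbons stand. 1% into the stretch of the path in which the bonds change, the electronic energy at B3LYP-D3(BJ)/def2-SVP in the gas phase stands at 49.5 kcal/mol above the minimum at the reactant end of the path; C3-H2 is 2.16 Å long (bond order 0.00), C2-H2 is 1.09 Å long (0.94), C2-C3 is 2.12 Å long (0.85).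

Where on the stretch does the top come? The calculation says that the transition state comes at 30% of the stretch of the path in which the bonds change. On the position: the blind forecast that the transition state would be late does not hold: judged by how far the bond changes have come, the transition state is early.

How high is the top? The calculation gives an 81.3 kcal/mol barrier in electronic energy above the minimum at the reactant end of the path at B3LYP-D3(BJ)/def2-SVP in the gas phase. Beside it, for the same geometries, stands an 85.3 kcal/mol barrier in electronic energy above the minimum at the reactant end of the path at ωB97M-V/def2-TZVP//B3LYP-D3(BJ)/def2-SVP in the gas phase. On the height: the blind forecast of 72.0 kcal/mol for the barrier in electronic energy above the minimum at the reactant end of the path at B3LYP-D3(BJ)/def2-SVP in the gas phase came out 9.3 kcal/mol too low.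

Next we ask how the three bonds share the stretch. For the carbon-carbon bond, C2-C3 is half changed at 32% of the stretch of the path in which the bonds change. For the two bonds to hydrogen, C2-H2 is half changed at 34% of that stretch, and C3-H2 is half changed at 35% of that stretch. On the sequence: the blind forecast that C2-H2 would change before C3-H2 along the path stays open: the calculation does not settle it. On the shape of the path: the forecast that the path would run in two stages does not hold: the path has a single stage.

Last we go to the product end and look at the same three distances once again, now with the two fragments in mind, and at the energy that remains there. 98% into the stretch of the path in which the bonds change, the electronic energy at B3LYP-D3(BJ)/def2-SVP in the gas phase stands at 68.5 kcal/mol above the minimum at the reactant end of the path; C3-H2 is 1.11 Å long (bond order 0.91), C2-H2 is 2.06 Å long (0.05), C2-C3 is 2.97 Å long (0.05).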